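Study note on one step, drawn with its labels: `COC(=O)C[C@H:9](C(C)C)[C:5](=O)[N:8]=[N+:6]=[N-:1]>>COC(=O)C[C@H:9](C(C)C)[N:8]=[C:5]=O.[N:6]#[N:1]`.

The forecaster thought that C9 would migrate from C5 to N8 as N6 and N1 left as dinitrogen. The step drawn here, read from left to right, is a Curtius rearrangement.

Reading the drawing for myself: C9 bears a hydrogen, the isopropyl group and the methylene that leads to the methyl ester, and its fourth bond goes to C5. C5 is the carbonyl carbon, joined to the azide chain. In that chain N8 is the nitrogen on C5, N6 is the middle nitrogen with the formal plus charge, and N1 is the end nitrogen with the formal minus charge. On the product side C9 is joined to N8, and N8 is doubly bonded to C5, which keeps its oxygen in the isocyanate. N6 and N1 leave as dinitrogen. As drawn, C9-N8 forms, C9-C5 and N8-N6 break, C5-N8 rises to a double bond, and N6-N1 rises to a triple bond. The ester at the far end takes part in none of the drawn bond changes.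

The forecaster reasoned that positive character would develop at C9 in the transition state. It reasoned that the two alkyl substituents there would stabilise that character. The ester group one carbon away should reduce that help only slightly. The forecaster expected a barrier clearly above a simple rotation and well below homolysis. The secondary group should pull it a little under the value for a primary one. The forecaster pictured C9 loosening from C5 while swinging toward N8. The forecaster judged that C9-C5 would be substantially stretched at the transition state but still partly bonded. N8-N6 was expected to lengthen from its azide value. It reasoned that breaking and forming would both be partly advanced and that the step would be strongly exothermic. The forecaster concluded that the transition state would be central.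

Three things to check against the calculation: the lengths of the two breaking bonds, the height of the barrier, and the place of the saddle point along the path.

Geometry comes up for a start. The saddle point comes with a single imaginary frequency of 545i cm-1, and the path has a single stage.

Take C9-C5. The path opens with C9-C5 at 1.52 Å at the reactant end of the path. The saddle point then shows C9-C5 at 1.60 Å at the transition state. The forecast of 1.95 Å for C9-C5 came out 0.35 Å too long.

Now the azide bond. For N8-N6 the path opens with N8-N6 at 1.24 Å at the reactant end of the path, and the saddle point shows N8-N6 at 1.79 Å at the transition state. The forecast of 1.60 Å for N8-N6 came out 0.19 Å too short.

The forming bond is the third length to note: the saddle point holds C9-N8 at 2.19 Å, and the path ends with C9-N8 at 1.44 Å at the product end of the path.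

How high is the climb? Barriers are counted from the minimum at the reactant end of the path; unless something else is named they are given in electronic energy with zero-point energy, in the gas phase, at ωB97M-V/def2-TZVP//B3LYP-D3(BJ)/def2-SVP. Two continuum media go in as a check. Going from the gas phase to the SMD (solvation model based on density) continuum model of acetonitrile at B3LYP-D3(BJ)/def2-SVP, in electronic energy, moves the barrier, counted from the reactant at its lowest located minimum, by 0.5 kcal/mol, which counts as about the same. For the second medium, going from the gas phase to the SMD (solvation model based on density) continuum model of toluene at B3LYP-D3(BJ)/def2-SVP, in electronic energy, moves the barrier, counted from the reactant at its lowest located minimum, by 0.2 kcal/mol, which counts as about the same. Now the levels side by side: with the saddle point and the minima on both sides kept as optimised at B3LYP-D3(BJ)/def2-SVP, the barrier in electronic energy with zero-point energy above the minimum at the reactant end of the path in the gas phase comes to 30.9 kcal/mol at B3LYP-D3(BJ)/def2-SVP, 25.3 kcal/mol at B3LYP-D3(BJ)/def2-TZVP, 27.7 kcal/mol at M06-2X/6-31G(d), 26.9 kcal/mol at ωB97X-D/6-311+G(d,p) and 22.9 kcal/mol at ωB97M-V/def2-TZVP. The blind forecast of 28.0 kcal/mol for the barrier in electronic energy with zero-point energy above the minimum at the reactant end of the path at ωB97M-V/def2-TZVP//B3LYP-D3(BJ)/def2-SVP in the gas phase came out 5.1 kcal/mol too high.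

Last comes the look of the saddle point. By bond order is meant the Wiberg bond order in the IAO basis, by charge the IAO charge, at B3LYP-D3(BJ)/def2-SVP. How far has each bond moved? The forming bond appears as C9-N8 with a bond order of 0.15 at the transition state. For the two breaking bonds, the bond order of C9-C5 at the transition state, 0.77, is larger than that of N8-N6, 0.49. Two further bonds belong here: C5-N8 with a bond order of 1.45 at the transition state and N6-N1 with a bond order of 2.87.

Charges at the two nitrogens of the breaking bond are worth a line. The path opens with N6 with a charge of 0.36 e at the reactant end of the path, and the saddle point has N6 with a charge of 0.14 e at the transition state. On the other side of that bond, the path opens with N8 with a charge of -0.32 e at the reactant end of the path, and the saddle point has N8 with a charge of -0.25 e at the transition state.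

Now progress, bond by bond. N8-N6 stands at 67% of its change in bond order. For the carbon-carbon bond, C9-C5 stands at 20% of its change in bond order. For the forming bond, C9-N8 stands at 15% of its change in bond order. On average the three forming and breaking bonds stand at 34% of their change in bond order. The motion at the saddle point gets its own entry in these notes: N8-N6 makes up 75% of the stretching of the three forming and breaking bonds in the imaginary mode, while C9-N8 makes up 20% of the stretching of the three forming and breaking bonds in the imaginary mode and C9-C5 makes up 5% of the stretching of the three forming and breaking bonds in the imaginary mode.

The blind forecast that the transition state would be central does not hold: the saddle point is early.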